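Question: for the ring-forming addition `Cl/[CH:9]=[CH:3]/[CH:4]=[CH2:2].C=CC(=O)[CH:7]=[CH2:5]>>C=CC(=O)[C@H:7]1[CH2:2][CH:4]=[CH:3][C@H:9](Cl)[CH2:5]1`, how high is the barrier, how long are the two forming bonds at the saddle point, and where on the path does that saddle point sit?

On seeing the structures, the forecaster thought of a cycloaddition in which both new bonds are made in one event. The forecaster pictured the chlorinated chain as the four-carbon component and one vinyl group of the ketone as the two-carbon component, and it thought that the other vinyl group would stay a spectator. The forecaster reasoned that the carbonyl group pulls electron density out of the reacting vinyl group, so that electrons should flow from the four-carbon component into it. The pull was thought to be strongest at the terminal carbon C5, so the bond to C5 was expected to be the shorter of the two forming bonds. Against that, the forecaster argued that the unsubstituted end C2 should be the four-carbon component's readier end. Joining C2 to C7 would then be a mismatched pairing in the forecaster's view. That mismatch was expected to raise the barrier above that of an unsubstituted pair of this kind, and it should also shrink the difference between the two forming lengths. The forecaster assumed that the exo approach and the s-cis shape of the enone would each add a small cost. With both forming bonds expected to be still long, the forecaster concluded that the saddle point would lie early.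

Now the structures as drawn, and then the computed results. For the names used from here on, partner A is `[CH2:2]=[CH:4]/[CH:3]=[CH:9]/Cl`, which bears C2, C3, C4 and C9, and partner B is `C=CC(=O)[CH:7]=[CH2:5]`, which bears C5 and C7. Two bonds form, C2-C7 and C9-C5, and they close a ring of six atoms in the product. Inside that ring C4-C3 rises to a double bond, while C2-C4, C3-C9 and C7-C5 each drop to a single bond. The chlorine stays on C9, and the acyl group with its untouched vinyl group stays on C7. In the calculation the path has a single stage, and the reacting atoms form a ring of six atoms at the transition state, which is exo and has the ketone's carbonyl group s-cis to the reacting C7-C5 double bond.

The lengths come next, beginning with the bond at the unsubstituted end of partner A. The optimised saddle point has C2-C7 measuring 2.45 Å at the transition state. For this distance, the forecast of 2.38 Å for C2-C7 was 0.07 Å too short, which counts as a hit. The bond at the chlorine-bearing carbon is found as C9-C5 measuring 2.09 Å. The forecast of 2.18 Å for C9-C5 was 0.09 Å too long, which counts as a hit. Set side by side, C9-C5 at the transition state, 2.09 Å, is shorter than C2-C7, 2.45 Å. For scale, the closed ring has C2-C7 measuring 1.55 Å at the product end of the path and C9-C5 measuring 1.53 Å.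

The height of the climb needs a convention: energies are given in electronic energy at ωB97M-V/def2-TZVP//B3LYP-D3(BJ)/def2-SVP in the gas phase, unless something else is named, and a barrier is counted from the separated molecules. Splitting the geometry-level barrier into its parts, the 18.7 kcal/mol of electronic energy to distort partner A, the 8.8 kcal/mol of electronic energy to distort partner B and the electronic interaction energy of -18.2 kcal/mol between them add up to the barrier of 9.3 kcal/mol in electronic energy above the separated molecules at B3LYP-D3(BJ)/def2-SVP in the gas phase. The single-point energy on that geometry yields a 15.8 kcal/mol barrier in electronic energy above the separated molecules at ωB97M-V/def2-TZVP//B3LYP-D3(BJ)/def2-SVP in the gas phase. Concerning this height, the blind forecast of 18.0 kcal/mol for the barrier in electronic energy above the separated molecules at ωB97M-V/def2-TZVP//B3LYP-D3(BJ)/def2-SVP in the gas phase was 2.2 kcal/mol too high. The step as a whole comes with a reaction energy of -49.4 kcal/mol in electronic energy between the separate, relaxed molecules of the two sides at ωB97M-V/def2-TZVP//B3LYP-D3(BJ)/def2-SVP in the gas phase.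

What remains is how far the bonding has come at the saddle point. A word on definitions: the charges are IAO charges and the bond orders are of Wiberg's kind, in the IAO basis, at B3LYP-D3(BJ)/def2-SVP. For the two forming bonds, C2-C7 has made 27% of its change in bond order at the transition state, and C9-C5 has made 43% of its change in bond order. The calculation also has a synchronicity of 0.77 at the transition state. Among the bonds of the old double-bond framework, the saddle point shows a bond order of 1.56 for C2-C4 at the transition state, a bond order of 1.42 for C3-C9 and a bond order of 1.45 for C7-C5. The middle bond of partner A stands at a bond order of 1.37 for C4-C3. In the flow of charge between the two molecules, partner A has given up 0.08 e of charge at the transition state. As a mean, on average the two forming bonds stand at 35% of their change in bond order at the transition state. On the position of the saddle point along the path, the blind forecast that the transition state would be early holds: this is an early transition state.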